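`C(C[C@@]1(C)[C@H]([C@](C)(O)C(O)=O)C[CH:9]1)/C=C(\C)C(O)=O.O=C([CH:3]=[CH2:4])OC`

How high is the barrier to joining C9 of the substrate to C4 of the methyl acrylate?

The step as drawn is `C(C[C@@]1(C)[C@H]([C@](C)(O)C(O)=O)C[CH:9]1)/C=C(\C)C(O)=O.O=C([CH:3]=[CH2:4])OC>>C[C@](C(O)=O)(O)[C@H]1[C@@](CC/C=C(/C(O)=O)C)(C)[C@H:9](C1)[CH2:4][CH:3]C(OC)=O`.

Which bonds have to change? One bond forms, C9-C4, and none breaks. C4-C3 becomes single. The change drawn is an addition of a carbon radical to an alkene that carries an acceptor group.

Which groups stand at the reacting atoms? The substrate holds a four-membered ring, and C9 is one of its members. C9 carries one hydrogen and the unpaired electron, and its neighbours are a methylene group and a quaternary carbon. That quaternary carbon bears a methyl group and a chain with an unsaturated acid. In the methyl acrylate, C4 is the methylene end of the alkene and C3 bears the ester group. In the product, C3 carries the unpaired electron beside that ester group.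

What do the two bonds look like at the saddle point? The alkene of the methyl acrylate has C4-C3 of length 1.32 Å at the path's reactant end. Across the forming contact, the computed structure has C9-C4 measuring 2.35 Å in the transition state, beside C4-C3 at 1.35 Å in the transition structure. The finished bonds appear as C9-C4 at 1.53 Å at the product end and C4-C3 at 1.48 Å at the product end.

So how high is the climb? Energies and structures come from a neural network potential, OrbMol v2. For the energies here, the measure is gas-phase free energy (298 K, 1 atm, low modes after Grimme), from the two partners' complex. The calculation arrives at a barrier of 8.5 kcal/mol. Only one starting arrangement and conformer of the partners was followed.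

Where does the step finish? The two sides are separated by a -24.7 kcal/mol reaction energy, from the first minimum to the last. The potential was fitted to ωB97M-V/def2-TZVPD.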